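The bonds to be made and broken carry their atom labels in the reaction as drawn, `O=[C:4]1[C@@H:3]2C[C@@H](c3cccc(C(F)(F)F)c3)[C@@H:1]([CH:6]=[CH:5]2)[O:8]1>>O=[C:4]=[O:8].FC(F)(F)c1cccc([C@@H]2C[CH:3]=[CH:5][CH:6]=[CH:1]2)c1`. As drawn, from left to right, this step is a retro-Diels-Alder loss of carbon dioxide from the bicyclic adduct of a 2-pyrone and an alkene. The reactant is a bridged bicyclic lactone: two bridgehead carbons are linked by three bridges of two atoms each. C3 and C1 are the bridgeheads, and each carries one hydrogen. One bridge is the ester unit, with the carbonyl carbon C4 bonded to C3 and the ring oxygen O8 bonded to C1. A second bridge is the alkene, with C5 bonded to C3 and C6 bonded to C1. The third bridge has no labelled atoms: a methylene carbon is bonded to C3 and a methine carbon to C1. This methine carbon carries a benzene ring, which has a trifluoromethyl group in the meta position. Two molecules stand on the product side. One is carbon dioxide, built from C4, O8 and the carbonyl oxygen of the lactone. The other is a cyclohexadiene whose ring holds C3, C5, C6, C1 and the two unlabelled bridge carbons, with the benzene ring on the methine carbon. C3-C4 breaks, and C1-O8 breaks. No pair of atoms that stands apart in the reactant is bonded on the product side. C3-C5 rises to a double bond, and C6-C1 rises to a double bond. C5-C6 drops to a single bond, which links the two double bonds of the diene. O8-C4 rises to a double bond, and C4 then has two double bonds to oxygen. One set of geometries, optimised at B3LYP-D3(BJ)/def2-SVP, serves both levels; electronic energies in the gas phase are used throughout; each reaction energy is taken between the separate, relaxed molecules of the two sides. For this step the calculation gives a reaction energy of -3.2 kcal/mol at M06-2X/def2-TZVP and of -1.9 kcal/mol at ωB97M-V/def2-TZVP: a shift of +1.3 kcal/mol. Within the class, over 384 counted steps, the shift has its median at +1.8 kcal/mol; +1.4 kcal/mol to +2.4 kcal/mol holds eight of ten; among those counted, this step lies under that span. Given a further step of the class, the estimate of the reaction energy at ωB97M-V/def2-TZVP is the value at M06-2X/def2-TZVP plus 1.8 kcal/mol; the margin is 0.6 kcal/mol, as far as that span reaches from the median; that margin is on the change of level alone. For this step the rule yields -3.2 kcal/mol plus 1.8 kcal/mol, that is -1.4 kcal/mol; at ωB97M-V/def2-TZVP the calculation gives -1.9 kcal/mol, a gap of 0.5 kcal/mol, inside the margin; since the margin is the span's longer side, a step beyond the end nearer the median can still lie inside it.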